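Bonds to make and break in `C[C@H:2]1CN[C:9](=O)[O:6]1>>C[C:2](CN[CH:9]=O)=[O:6]`: C9-H2 forms, C2-H2 breaks, C9-O6 breaks. A carbon-hydrogen bond forms, a carbon-hydrogen bond breaks, a carbon-oxygen bond breaks and a carbon-oxygen single bond becomes a double bond: this step and the other members of its class, steps that start from one molecule, taken from two public data sets and computed anew, share this pattern of bonds. In the steps of one class the same bonds change and the same ones share an atom; the members have at most 9 non-hydrogen atoms.

The drawing has one molecule on each side. The reactant is a cyclic carbamate, a five-membered ring made of C2, a methylene carbon, a nitrogen bearing one hydrogen, C9 and O6. C2 carries four different groups, a methyl group, H2, the methylene carbon and O6, and it is a stereocentre as drawn. C9 is the carbonyl carbon of the carbamate, with a double bond to its own oxygen and single bonds to the ring nitrogen and to O6. H2 starts on C2 and has to end on C9, and C2 and C9 share no bond in the reactant. At the saddle point the reacting atoms C2, H2, C9 and O6 form a ring of four atoms. C2-O6 rises to a double bond. The product is an open chain: C2 is a ketone carbon bearing the methyl group and the methylene carbon, O6 is its carbonyl oxygen, and C9 is a formamide carbon bearing the former H2, its own oxygen and the nitrogen.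

The two barriers told here count from the minimum at the reactant end of the path; in this class one molecule passes through the saddle point; all at B3LYP-D3(BJ)/def2-SVP, geometries and harmonic frequencies too, as an ideal gas at 298.15 K and 1 atm. To reach a free energy of activation the electronic barrier is corrected for zero-point energy, for thermal enthalpy and, through minus the temperature times its change, for entropy. In electronic energy the barrier is 88.8 kcal/mol, in free energy 82.9 kcal/mol: this step's correction comes to -5.9 kcal/mol. By itself the entropy term is -0.5 kcal/mol: on one molecule's way to the saddle point, translation and nearly all rotation stay as they were. The class is counted over 63 steps: their median correction is -4.1 kcal/mol, and four in five of them fall between -5.7 kcal/mol and -2.8 kcal/mol; the step told here lies under that range. To estimate a further step of this class, take 4.1 kcal/mol off its electronic barrier and expect to be within 1.6 kcal/mol, as for at least four in five counted steps. Applied here the rule yields 84.7 kcal/mol, the calculation 82.9 kcal/mol; that leaves 1.8 kcal/mol, which is outside the margin.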